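Let us start from what is drawn on the board. The diene is `C/[CH:2]=[CH:5]/[CH:9]=[CH2:3]`: four carbons in a row, C2, C5, C9 and C3, with a methyl group on C2 and nothing but hydrogens on the methylene end C3. The partner is `C[C:1]([N+](=O)[O-])=[CH2:4]`: one carbon-carbon double bond, C1-C4, where C1 carries both a methyl group and the nitro group, and C4 is a bare methylene end.

Where is the fork? The two ends of the diene can meet the two ends of the alkene in two ways. In the two ortho paths the new bonds are C3-C4 and C2-C1, and the product carries the methyl-bearing C2 next to the nitro-bearing C1, as in `C[C@@H:2]1[CH:5]=[CH:9][CH2:3][CH2:4][C@@:1]1(C)[N+](=O)[O-]` and `C[C@H:2]1[CH:5]=[CH:9][CH2:3][CH2:4][C@@:1]1(C)[N+](=O)[O-]`. In the two meta paths the new bonds are C3-C1 and C2-C4, and C4 stands between those two carbons in the ring, as in `C[C@H]1C=CC[C@@](C)([N+](=O)[O-])C1` and `C[C@H]1C=CC[C@](C)([N+](=O)[O-])C1`. Each of these comes in an endo and an exo form, which gives four paths. In all four, the reacting atoms form a ring of six atoms at the transition state, and the product is a cyclohexene.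

What would one say from the structures alone? The forecaster reasoned that the methyl group on C2 enlarges the frontier orbital of the diene at the remote end C3. It reasoned that the nitro group shifts the empty orbital of the alkene toward C4. The pairing of C3 with C4 should then be the matched one, so the forecaster expected that both ortho paths would have barriers below both meta paths. Within each pair, the forecaster thought that a contact between the nitro oxygens and the diene backbone would put the endo barrier below the exo one.

Now we walk to the saddle points, the ortho pair to begin with. A word on conventions: charges are IAO charges and bond orders are Wiberg bond orders in the IAO basis, at B3LYP-D3(BJ)/def2-SVP. The optimised exo ortho structure shows lengths of 2.04 Å for C3-C4 and 2.62 Å for C2-C1 at the transition state of the exo ortho path, and at the transition state of the exo ortho path, C3-C4 is further along than C2-C1. For its endo sibling we find lengths of 2.02 Å for C3-C4 and 2.69 Å for C2-C1 at the transition state of the endo ortho path, and at the transition state of the endo ortho path, C2-C1 is less advanced than C3-C4.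

Then the meta pair. In the endo meta case, C2-C4 at the transition state of the endo meta path, 2.13 Å, is shorter than C3-C1, 2.41 Å, and C2-C4 is further along than C3-C1 at the transition state of the endo meta path. In the exo meta case, C2-C4 at the transition state of the exo meta path, 2.13 Å, is shorter than C3-C1, 2.41 Å. As to where on the way these saddle points sit, the transition state is early in all four paths.

How high are they? For the energies, what follows is electronic energy at ωB97M-V/def2-TZVP on geometries from B3LYP-D3(BJ)/def2-SVP in the gas phase wherever nothing else is named, with each barrier counted from the separated molecules. On the ranking, the blind forecast that the barriers would rise in the order the endo ortho path, the exo ortho path, the endo meta path and the exo meta path holds as far as the calculation tells them apart: in rising order of the barrier in electronic energy above the separated molecules at ωB97M-V/def2-TZVP//B3LYP-D3(BJ)/def2-SVP in the gas phase: the exo ortho path, 15.3 kcal/mol, and the endo ortho path, 15.8 kcal/mol, about the same; the endo meta path, 17.4 kcal/mol, and the exo meta path, 17.6 kcal/mol, about the same.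

Let us look at the ortho pair alone. In the calculation, the barrier in electronic energy above the separated molecules at ωB97M-V/def2-TZVP//B3LYP-D3(BJ)/def2-SVP in the gas phase of the exo ortho path and that of the endo ortho path lie 0.5 kcal/mol apart, which counts as about the same. Set against the meta pair, the barrier in electronic energy above the separated molecules at ωB97M-V/def2-TZVP//B3LYP-D3(BJ)/def2-SVP in the gas phase of the exo ortho path lies 2.1 kcal/mol below that of the endo meta path, and the barrier in electronic energy above the separated molecules at ωB97M-V/def2-TZVP//B3LYP-D3(BJ)/def2-SVP in the gas phase of the exo ortho path lies 2.3 kcal/mol below that of the exo meta path.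

What do the product sides look like? The computed reaction energies run as follows, in rising order of the reaction energy in electronic energy between the separate, relaxed molecules of the two sides at ωB97M-V/def2-TZVP//B3LYP-D3(BJ)/def2-SVP in the gas phase: the exo meta path, -48.3 kcal/mol, and the endo meta path, -47.8 kcal/mol, and the endo ortho path, -47.6 kcal/mol, and the exo ortho path, -47.5 kcal/mol, about the same.

And for the verdict on the board, the exo ortho path and the endo ortho path lie too close to name a winner.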